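`C[C:4](C)(C(=O)C(F)(F)F)[C:6](=O)[N:8]=[N+:3]=[N-:2]>>C[C:4](C)(C(=O)C(F)(F)F)[N:8]=[C:6]=O.[N:3]#[N:2]`

`COC(=O)C[C:4](C)(C)[C:6](=O)[N:8]=[N+:3]=[N-:2]>>COC(=O)C[C:4](C)(C)[N:8]=[C:6]=O.[N:3]#[N:2]`

Taken from left to right as drawn, the one reaction is a Curtius rearrangement and so is the other.

The single change between the two structures is the group on C4: the trifluoroacetyl member carries a trifluoroacetyl group there, the (methoxycarbonyl)methyl member a (methoxycarbonyl)methyl group. On the left-hand side of each reaction stands one molecule, an acyl azide: C4 is bonded to the carbonyl carbon C6, C6 to N8, and N8 opens the azide chain of N8, N3 and N2. On the right-hand side stand two molecules: an isocyanate, in which C4 is bonded to N8 and N8 to C6, and a molecule of nitrogen made of N3 and N2. The same bonds change in both reactions. C4-N8 forms. C4-C6 and N8-N3 break. C6-N8 rises to a double bond, and N3-N2, drawn double on the left-hand side, is a triple bond on the right-hand side. On both sides the changed group stands on C4, an atom whose bonds change. In the trifluoroacetyl member its carbonyl carbon is the atom bonded to C4, and the three fluorines sit on the carbon beyond it. In the (methoxycarbonyl)methyl member its methylene carbon is bonded to C4, and the ester group stands beyond that carbon.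

The four reaction energies are electronic energies, computed at B3LYP-D3(BJ)/def2-SVP; lower means more negative or less positive, and a lower member is named only where the two differ by more than 1.0 kcal/mol; the same structures, those optimised in the gas phase, are used in both media; right-hand side less left-hand side, taken between the separate, relaxed molecules of the two sides: that is either member's reaction energy.

The trifluoroacetyl member's reaction energy in the gas phase amounts to -44.2 kcal/mol, the (methoxycarbonyl)methyl member's to -45.4 kcal/mol: the (methoxycarbonyl)methyl member is lower in reaction energy by 1.2 kcal/mol.

In a conductor-like polarizable continuum model of acetonitrile the trifluoroacetyl member shows a reaction energy of -44.2 kcal/mol, the (methoxycarbonyl)methyl member one of -44.5 kcal/mol: too close to call, the difference being 0.3 kcal/mol.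

Subtracting the trifluoroacetyl member's reaction energy from the (methoxycarbonyl)methyl member's gives the energy of a formal exchange: the (methoxycarbonyl)methyl member's reaction forwards, the trifluoroacetyl member's backwards.

From the gas phase to the conductor-like model of acetonitrile, 0.0 kcal/mol is the shift of the trifluoroacetyl member's reaction energy and +0.9 kcal/mol that of the (methoxycarbonyl)methyl member's; the difference between the two changes by 0.9 kcal/mol, from -1.2 kcal/mol to -0.3 kcal/mol.

From 203 reactions of this class 297 pairs were formed and counted: the median sizes are 0.6 kcal/mol for the shift of a reaction energy and 0.4 kcal/mol for the change of a difference; in eight pairs out of ten the change stays at 0.9 kcal/mol or less; a lower member can be named in the gas phase in 148 pairs: in the conductor-like model of acetonitrile the same member is lower in 124, the other in none, and the call is too close in 24; that count includes this pair.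

On a further pair from this class, take the difference as it stands in the gas phase and use that value in the conductor-like model of acetonitrile: eight pairs out of ten stay within 0.9 kcal/mol; the lower member stays the lower in 124 of 148 pairs that can be ranked; one reaction energy alone shifts by 0.6 kcal/mol in the median, more than the 0.4 kcal/mol of a difference but short of double; what is measured is the change of medium, not the error of the continuum model.

This pair's own difference changes by 0.9 kcal/mol between the two settings, within the rule's 0.9 kcal/mol; the ranking that can be given in the gas phase, with the (methoxycarbonyl)methyl member lower, is too close to call in the conductor-like model of acetonitrile.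

How often such an estimate holds was counted on some computed cases of the class; for further cases it may hold less often.

The gas-phase reaction energies are better taken from ωB97M-V/def2-TZVP, which on the same geometries gives -53.8 kcal/mol for the trifluoroacetyl member and -54.1 kcal/mol for the (methoxycarbonyl)methyl member.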